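`O=c1o[cH:2][cH:3][cH:9][c:4]1C(F)(F)F.Br[C:5]#[CH:7]`

Your question was this: what does the group on C4 do to the barrier when this ring adds to bromoacetylene?

Look first at what sits on the reacting atoms. In `O=c1o[cH:2][cH:3][cH:9][c:4]1C(F)(F)F` the trifluoromethyl group stands on C4, and C4 is bonded to the carbonyl carbon of the ring. At the other end of the diene, C2 carries a hydrogen and is bonded to the ring oxygen. In `Br[C:5]#[CH:7]` the bromine sits on C5 and a hydrogen on C7. The whole step is drawn as `O=c1o[cH:2][cH:3][cH:9][c:4]1C(F)(F)F.Br[C:5]#[CH:7]>>O=C1O[C@@H:2]2[CH:3]=[CH:9][C@@:4]1(C(F)(F)F)[C:5](Br)=[CH:7]2`. Two bonds form, C4-C5 and C2-C7, and the product is a bicyclic lactone with C2 and C4 as its bridgeheads. In the drawing, C9-C3 rises to a double bond, while C4-C9 and C3-C2 each drop to a single bond and C5-C7 drops from a triple to a double bond.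

All four members share this step, and the group on C4 is what differs. Besides the trifluoromethyl member there are `C[Si](C)(C)[c:4]1[cH:9][cH:3][cH:2]oc1=O` with its trimethylsilyl group, `O=c1o[cH:2][cH:3][cH:9][c:4]1F` with its fluoro group and `O=c1o[cH:2][cH:3][cH:9][c:4]1Cl` with its chloro group. The drawings give two pairs. Fluoro and chloro put a single halogen atom on C4, whereas trifluoromethyl and trimethylsilyl put there a carbon or a silicon that itself carries three atoms or groups.

Before any number, one forecaster looked only at these drawings. The forecaster expected that the barriers would rise in the order fluoro, chloro, trifluoromethyl, trimethylsilyl. The forecaster reasoned that any size on C4 would push the incoming alkyne away from the forming C4-C5 bond. The forecaster judged that electronic tuning by one group would matter less than size. Fluoro was expected to come first as the smallest group, and the forecaster thought that it could give lone-pair density to the diene. Chlorine was expected to offer weaker donation from a larger atom. The forecaster argued that the pull of the trifluoromethyl group on the frontier orbital would be outweighed by its size at the bond-forming carbon. The forecaster reasoned that the three methyl groups of trimethylsilyl would press toward the bromine-bearing carbon, and it argued that this would outweigh any help from silicon.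

Now the calculation. What follows is electronic energy at ωB97M-V/def2-TZVP on geometries from B3LYP-D3(BJ)/def2-SVP in the gas phase wherever nothing else is named, with each barrier counted from the separated molecules. For the height of the step, the blind forecast that the barriers would rise in the order the fluoro member, the chloro member, the trifluoromethyl member and the trimethylsilyl member holds as far as the calculation tells them apart: in rising order of the barrier in electronic energy above the separated molecules at ωB97M-V/def2-TZVP//B3LYP-D3(BJ)/def2-SVP in the gas phase: the fluoro member, 21.7 kcal/mol; the chloro member, 22.9 kcal/mol; the trifluoromethyl member, 25.9 kcal/mol, and the trimethylsilyl member, 26.4 kcal/mol, about the same. The four members span a range of 4.7 kcal/mol between the lowest and the highest value of the barrier in electronic energy above the separated molecules at ωB97M-V/def2-TZVP//B3LYP-D3(BJ)/def2-SVP in the gas phase in the series.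

Next question: does the reaction energy move with the barrier? In rising order of the reaction energy in electronic energy between the separate, relaxed molecules of the two sides at ωB97M-V/def2-TZVP//B3LYP-D3(BJ)/def2-SVP in the gas phase: the fluoro member, -44.5 kcal/mol; the trifluoromethyl member, -42.0 kcal/mol, and the chloro member, -41.9 kcal/mol, and the trimethylsilyl member, -41.1 kcal/mol, about the same.

Now look inside the saddle point. The charges are IAO charges and the bond orders are of Wiberg's kind, in the IAO basis, at B3LYP-D3(BJ)/def2-SVP. The transition state is early in all four members. The two forming bonds have made 30% of their change in bond order on average at the transition state of the fluoro member, and the two forming bonds have made 31% of their change in bond order on average at the transition state of the chloro member. The two forming bonds have made 32% of their change in bond order on average at the transition state of the trifluoromethyl member, and the two forming bonds have made 31% of their change in bond order on average at the transition state of the trimethylsilyl member. Between the two forming bonds, at the transition state of the chloro member, C4-C5 is less advanced than C2-C7, and at the transition state of the trifluoromethyl member, C4-C5 is less advanced than C2-C7. On how evenly the pair changes, the calculation gives a synchronicity of 0.75 at the transition state of the trifluoromethyl member and a synchronicity of 0.74 at the transition state of the chloro member. Beside them stand a synchronicity of 0.80 at the transition state of the trimethylsilyl member and a synchronicity of 0.83 at the transition state of the fluoro member.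

One quantity remains, the charge on the carbon that bears the group. In rising order of the charge on C4 at the transition state: the trimethylsilyl member, -0.31 e; the trifluoromethyl member, -0.12 e; the chloro member, -0.08 e; the fluoro member, 0.24 e. Does that charge go along with the barrier? Among the four members, in every pair that differs in both, the lower barrier in electronic energy above the separated molecules at ωB97M-V/def2-TZVP//B3LYP-D3(BJ)/def2-SVP in the gas phase goes with the more positive charge on C4 at the transition state.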